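In `C[Si](C)(C)[C:3]#[N+:7][O-:1]` a trimethylsilyl group sits on C3, the carbon end of a linear unit of three atoms in which C3 is triply bonded to N7 and N7 carries the terminal oxygen O1. As drawn, N7 bears a formal positive charge and O1 a formal negative one. The partner `C[C:5]1=[CH:6]C1` is a ring of three carbons. Its double bond joins C5, which holds a methyl group, to C6, which holds a hydrogen; the third ring member is a methylene carbon bonded to both.

The product `C[Si](C)(C)[C:3]1=[N:7][O:1][C@@H:6]2C[C@:5]12C` tells which ends meet. C3-C5 forms, so the carbon with the silyl group is joined to the carbon with the methyl group. O1-C6 forms at the other end. In the drawn structures C3-N7 drops to a double bond and C5-C6 drops to a single bond. The small carbon ring stays intact and shares its C5-C6 edge with the new heterocycle, and the formal charges on N7 and O1 are gone. At the saddle point the reacting atoms O1, N7, C3, C5 and C6 form a ring of five atoms.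

The saddle point and the minima on both sides were optimised at B3LYP-D3(BJ)/def2-SVP; every other level enters as a single point on those geometries. How high is the barrier, and by how much does the number differ from one level to another? For what comes next, energies are given in electronic energy at B3LYP-D3(BJ)/def2-SVP in the gas phase, unless something else is named, and a barrier is counted from the separated molecules.

The shifts come before the barriers, with the geometry's own level as the point of departure each time. With the same functional name and the other basis set, in electronic energy in the gas phase, the change from B3LYP-D3(BJ)/def2-SVP to B3LYP-D3(BJ)/def2-TZVP//B3LYP-D3(BJ)/def2-SVP raises the barrier, counted from the separated molecules, by 2.8 kcal/mol. For the second level, in electronic energy in the gas phase, the change from B3LYP-D3(BJ)/def2-SVP to M06-2X/6-31G(d)//B3LYP-D3(BJ)/def2-SVP raises the barrier, counted from the separated molecules, by 3.8 kcal/mol. For the third, in electronic energy in the gas phase, the change from B3LYP-D3(BJ)/def2-SVP to ωB97X-D/6-311+G(d,p)//B3LYP-D3(BJ)/def2-SVP raises the barrier, counted from the separated molecules, by 4.5 kcal/mol. For the fourth, in electronic energy in the gas phase, the change from B3LYP-D3(BJ)/def2-SVP to ωB97X-D/def2-TZVP//B3LYP-D3(BJ)/def2-SVP raises the barrier, counted from the separated molecules, by 6.6 kcal/mol.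

What do the reaction energies come to in the same order of levels? The geometry's own level yields a -52.0 kcal/mol reaction energy in electronic energy between the separate, relaxed molecules of the two sides at B3LYP-D3(BJ)/def2-SVP in the gas phase. The single points then give a -47.4 kcal/mol reaction energy in electronic energy between the separate, relaxed molecules of the two sides at B3LYP-D3(BJ)/def2-TZVP//B3LYP-D3(BJ)/def2-SVP in the gas phase and a -59.8 kcal/mol reaction energy in electronic energy between the separate, relaxed molecules of the two sides at M06-2X/6-31G(d)//B3LYP-D3(BJ)/def2-SVP in the gas phase. The two remaining levels supply a -55.9 kcal/mol reaction energy in electronic energy between the separate, relaxed molecules of the two sides at ωB97X-D/6-311+G(d,p)//B3LYP-D3(BJ)/def2-SVP in the gas phase and a -53.5 kcal/mol reaction energy in electronic energy between the separate, relaxed molecules of the two sides at ωB97X-D/def2-TZVP//B3LYP-D3(BJ)/def2-SVP in the gas phase.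

There remain the barriers themselves, again in this order of levels: on the geometries optimised at B3LYP-D3(BJ)/def2-SVP, the saddle point's and those of the minima on both sides, the barrier in electronic energy above the separated molecules in the gas phase comes to 12.5 kcal/mol at B3LYP-D3(BJ)/def2-SVP, 15.4 kcal/mol at B3LYP-D3(BJ)/def2-TZVP, 16.3 kcal/mol at M06-2X/6-31G(d), 17.1 kcal/mol at ωB97X-D/6-311+G(d,p) and 19.2 kcal/mol at ωB97X-D/def2-TZVP.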